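`CS/[CH:9]=[CH:5]/[CH:6]=[CH2:1].NC(=O)[CH:7]=[CH2:8]`

Six carbon atoms make up the ring in which the bonds change at the saddle point: C1, C6, C5 and C9 of the diene `C=C/C=C/SC`, and C7 and C8 of its partner `C=CC(N)=O`. With labels on these atoms the step is `CS/[CH:9]=[CH:5]/[CH:6]=[CH2:1].NC(=O)[CH:7]=[CH2:8]>>CS[C@H:9]1[CH:5]=[CH:6][CH2:1][CH2:8][C@@H:7]1C(N)=O`.

What happens to each bond of that ring? C1-C8 forms and C9-C7 forms, and these two new bonds join the ends of the diene to the two alkene carbons of the amide. C6-C5 rises to a double bond. C1-C6 drops to a single bond, C5-C9 drops to a single bond, and C8-C7 drops to a single bond. The product `CS[C@H:9]1[CH:5]=[CH:6][CH2:1][CH2:8][C@@H:7]1C(N)=O` carries the methylthio group on C9 and the amide group on the neighbouring C7.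

In what arrangement do the two molecules meet? The transition state is the exo one, with the diene s-cis. All structures were optimised at B3LYP-D3(BJ)/def2-SVP in the gas phase, and every other level is a single point on these structures.

How high is the barrier at the level of the geometries? A convention comes before the number: what follows is electronic energy at B3LYP-D3(BJ)/def2-SVP in the gas phase wherever nothing else is named, with each barrier counted from the separated molecules. The saddle point then stands at a barrier of 6.6 kcal/mol in electronic energy above the separated molecules at B3LYP-D3(BJ)/def2-SVP in the gas phase. The cyclohexene comes with a reaction energy in electronic energy between the separate, relaxed molecules of the two sides at B3LYP-D3(BJ)/def2-SVP in the gas phase that comes to -46.7 kcal/mol.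

What does the same basis set give with the other hybrid? The single points yield a barrier of 4.8 kcal/mol in electronic energy above the separated molecules at PBE0-D3(BJ)/def2-SVP//B3LYP-D3(BJ)/def2-SVP in the gas phase. As a shift, set against B3LYP-D3(BJ)/def2-SVP, PBE0-D3(BJ)/def2-SVP//B3LYP-D3(BJ)/def2-SVP lowers the barrier, counted from the separated molecules, by 1.8 kcal/mol, both in electronic energy in the gas phase. The product side has a reaction energy in electronic energy between the separate, relaxed molecules of the two sides at PBE0-D3(BJ)/def2-SVP//B3LYP-D3(BJ)/def2-SVP in the gas phase that comes to -56.9 kcal/mol.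

What comes with the triple-zeta basis set under the first name? Here the result is a barrier of 11.1 kcal/mol in electronic energy above the separated molecules at B3LYP-D3(BJ)/def2-TZVP//B3LYP-D3(BJ)/def2-SVP in the gas phase. In terms of the shift, set against B3LYP-D3(BJ)/def2-SVP, B3LYP-D3(BJ)/def2-TZVP//B3LYP-D3(BJ)/def2-SVP raises the barrier, counted from the separated molecules, by 4.5 kcal/mol, both in electronic energy in the gas phase. For the whole step the single points give a reaction energy in electronic energy between the separate, relaxed molecules of the two sides at B3LYP-D3(BJ)/def2-TZVP//B3LYP-D3(BJ)/def2-SVP in the gas phase that comes to -37.6 kcal/mol.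

And the remaining level? For the step as a whole it gives a reaction energy in electronic energy between the separate, relaxed molecules of the two sides at ωB97M-V/def2-TZVP//B3LYP-D3(BJ)/def2-SVP in the gas phase that comes to -46.5 kcal/mol. Its saddle point stands at a barrier of 14.3 kcal/mol in electronic energy above the separated molecules at ωB97M-V/def2-TZVP//B3LYP-D3(BJ)/def2-SVP in the gas phase. For the shift, set against B3LYP-D3(BJ)/def2-SVP, ωB97M-V/def2-TZVP//B3LYP-D3(BJ)/def2-SVP raises the barrier, counted from the separated molecules, by 7.8 kcal/mol, both in electronic energy in the gas phase.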